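`C[N:4]=[N+:9]=[N-:2].C[C:8]([N+](=O)[O-])=[CH2:1]>>C[N:4]1[N:9]=[N:2][C@:8](C)([N+](=O)[O-])[CH2:1]1`

`Clc1ccc([N:4]=[N+:9]=[N-:2])cc1.C[C:8]([N+](=O)[O-])=[CH2:1]>>C[C@:8]1([N+](=O)[O-])[N:2]=[N:9][N:4](c2ccc(Cl)cc2)[CH2:1]1`

As drawn, from left to right, either reaction is a 1,3-dipolar cycloaddition of an azide to an alkene.

Same in the methyl member and the 4-chlorophenyl member: the alkene partner, a terminal methylene carbon C1 double-bonded to C8, with C8 carrying a methyl group and a nitro group. Same too is the three-nitrogen azide chain, N4, N9, N2 in a row, with N9 formally positive in the middle, N2 the formally negative end, and N4 the end that carries the substituent. Two bonds form, in the same way in each reaction: N4-C1 closes one side of the new ring and N2-C8 closes the other. Nothing is drawn as breaking outright. C1-C8 drops to a single bond, and N4-N9 drops to a single bond as well. The one group that is changed stands on N4: a methyl group in the methyl member, a 4-chlorophenyl group in the 4-chlorophenyl member. N4 is itself a reacting atom, the one that takes on the new bond to C1, and the changed group is attached directly to it. In that group the chlorine is on the ring carbon opposite the one bonded to N4. Each product is a five-membered ring of N4, N9, N2, C8 and C1, with a double bond between N9 and N2. C8 is a stereocentre holding the methyl and nitro groups, and C1 is a methylene between N4 and C8.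

No structure is optimised anew in the solvent model: the geometries are the gas-phase ones; gaps of 1.0 kcal/mol or less are left uncalled; all barriers here are electronic energies from one level, B3LYP-D3(BJ)/def2-SVP; the zero of both barriers is the separated molecules.

In the gas phase one finds a barrier of 10.1 kcal/mol for the methyl member and of 11.6 kcal/mol for the 4-chlorophenyl member; the methyl member's is the lower by 1.5 kcal/mol.

In a conductor-like polarizable continuum model of acetonitrile the calculation gives 10.7 kcal/mol for the methyl member and 12.9 kcal/mol for the 4-chlorophenyl member; between the two lies a gap of 2.2 kcal/mol, the methyl member being the lower.

Between the gas phase and the conductor-like model of acetonitrile the two barriers move by +0.6 kcal/mol (the methyl member) and +1.3 kcal/mol (the 4-chlorophenyl member); the gap between the two, counted as the 4-chlorophenyl member's barrier less the methyl member's, changes from +1.5 kcal/mol to +2.2 kcal/mol, by 0.7 kcal/mol.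

Among 490 counted pairs that 505 reactions of the class form, the sizes of the moves have these medians: 1.4 kcal/mol for a barrier, 0.5 kcal/mol for a gap; for eight of ten gaps the move is 1.1 kcal/mol or less; of the 278 pairs whose gap is called in the gas phase, the order is kept in the conductor-like model of acetonitrile by 228, turned round by none and too close to call for 50; this pair is among those counted.

For a further pair of this class, carry the gap over from the gas phase to the conductor-like model of acetonitrile unchanged and allow 1.1 kcal/mol, which covers eight cases of ten; a barrier by itself moves by 1.4 kcal/mol in the median, at least twice as far as a gap (0.5 kcal/mol); what is counted is how the change of medium carries through a pair, not the error of the continuum model.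

With 0.7 kcal/mol, the move of this pair's gap lies within the 1.1 kcal/mol that eight of ten keep; the pair's order holds: the methyl member has the lower barrier in the gas phase and in the conductor-like model of acetonitrile.

How often such an estimate holds was counted on some computed cases of the class; for further cases it may hold less often.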